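Which bonds have to be made and broken in `CO[C:6](=[CH2:2])[CH-:7][N+:5]#[C:3]C#N>>CO[C:6]1=[CH:7][N:5]=[C:3](C#N)[CH2:2]1`? Only one bond is drawn as new: C3-C2 forms, and no bond breaks. Around it the drawing changes as well: C6-C2 drops to a single bond, C3-N5 drops to a double bond and C7-C6 rises to a double bond. The open chain closes into a five-membered ring of C2, C3, N5, C7 and C6, with the cyano group on C3 and the methoxy group on C6.

As drawn, from left to right, this step is a 1,5-electrocyclisation of a C-vinyl nitrile ylide.

Two things have to be known: how high is the barrier to this closure, and how far does that height differ from one level to another? The saddle point and the minima on both sides were optimised at B3LYP-D3(BJ)/def2-SVP, and each further level below is a single point on those geometries. The setting, unless another is named: electronic energy, B3LYP-D3(BJ)/def2-SVP, the gas phase, with a barrier measured from the reactant at its lowest located minimum. For the geometry's own level, the step has a barrier that comes to 14.2 kcal/mol above the reactant at its lowest located minimum, in electronic energy at B3LYP-D3(BJ)/def2-SVP in the gas phase.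

A careful reader asks what a second basis set gives when the functional stays. The answer is a barrier that comes to 13.7 kcal/mol above the reactant at its lowest located minimum, in electronic energy at B3LYP-D3(BJ)/def2-TZVP//B3LYP-D3(BJ)/def2-SVP in the gas phase. What, then, of another functional, on the basis set of the optimisation? The calculation finds a barrier that comes to 13.8 kcal/mol above the reactant at its lowest located minimum, in electronic energy at PBE0-D3(BJ)/def2-SVP//B3LYP-D3(BJ)/def2-SVP in the gas phase. That functional has a second basis set to be tried as well, and on those geometries it yields a barrier that comes to 12.8 kcal/mol above the reactant at its lowest located minimum, in electronic energy at PBE0-D3(BJ)/def2-TZVP//B3LYP-D3(BJ)/def2-SVP in the gas phase. A third functional remains, again with two basis sets. One of them brings a barrier that comes to 13.6 kcal/mol above the reactant at its lowest located minimum, in electronic energy at ωB97X-D/6-311+G(d,p)//B3LYP-D3(BJ)/def2-SVP in the gas phase. The other brings a barrier that comes to 14.1 kcal/mol above the reactant at its lowest located minimum, in electronic energy at ωB97X-D/def2-TZVP//B3LYP-D3(BJ)/def2-SVP in the gas phase.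

And what separates the two ends of the step, the open chain and the ring? The geometry's own level has a reaction energy of -40.2 kcal/mol between the reactant and the product, each at its lowest located minimum, in electronic energy at B3LYP-D3(BJ)/def2-SVP in the gas phase. The second basis set, on the same geometries, has a reaction energy of -39.0 kcal/mol between the reactant and the product, each at its lowest located minimum, in electronic energy at B3LYP-D3(BJ)/def2-TZVP//B3LYP-D3(BJ)/def2-SVP in the gas phase. The next pair of levels brings a reaction energy of -46.8 kcal/mol between the reactant and the product, each at its lowest located minimum, in electronic energy at PBE0-D3(BJ)/def2-SVP//B3LYP-D3(BJ)/def2-SVP in the gas phase and a reaction energy of -46.3 kcal/mol between the reactant and the product, each at its lowest located minimum, in electronic energy at PBE0-D3(BJ)/def2-TZVP//B3LYP-D3(BJ)/def2-SVP in the gas phase. The final pair brings a reaction energy of -47.5 kcal/mol between the reactant and the product, each at its lowest located minimum, in electronic energy at ωB97X-D/6-311+G(d,p)//B3LYP-D3(BJ)/def2-SVP in the gas phase and a reaction energy of -46.5 kcal/mol between the reactant and the product, each at its lowest located minimum, in electronic energy at ωB97X-D/def2-TZVP//B3LYP-D3(BJ)/def2-SVP in the gas phase.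

One question is still open: how far does each barrier stand from the value at the geometry's own level? Taking the levels in the same order, going from B3LYP-D3(BJ)/def2-SVP to B3LYP-D3(BJ)/def2-TZVP//B3LYP-D3(BJ)/def2-SVP, in electronic energy in the gas phase, moves the barrier, counted from the reactant at its lowest located minimum, by 0.5 kcal/mol: the two values count as about the same. For the second functional, going from B3LYP-D3(BJ)/def2-SVP to PBE0-D3(BJ)/def2-SVP//B3LYP-D3(BJ)/def2-SVP, in electronic energy in the gas phase, moves the barrier, counted from the reactant at its lowest located minimum, by 0.4 kcal/mol: the two values count as about the same. With its other basis set, going from B3LYP-D3(BJ)/def2-SVP to PBE0-D3(BJ)/def2-TZVP//B3LYP-D3(BJ)/def2-SVP, in electronic energy in the gas phase, lowers the barrier, counted from the reactant at its lowest located minimum, by 1.4 kcal/mol. For the third functional, going from B3LYP-D3(BJ)/def2-SVP to ωB97X-D/6-311+G(d,p)//B3LYP-D3(BJ)/def2-SVP, in electronic energy in the gas phase, moves the barrier, counted from the reactant at its lowest located minimum, by 0.6 kcal/mol: the two values count as about the same. Finally, going from B3LYP-D3(BJ)/def2-SVP to ωB97X-D/def2-TZVP//B3LYP-D3(BJ)/def2-SVP, in electronic energy in the gas phase, moves the barrier, counted from the reactant at its lowest located minimum, by 0.1 kcal/mol: the two values count as about the same.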